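`N#C[C:2]#[N+:7][O-:1].CS[CH:4]=[CH2:3]`

Look at the ring of atoms in which the bonds change: O1, N7, C2, C3 and C4, a ring of five atoms at the saddle point. Where do they come from? Three of them belong to `N#C[C:2]#[N+:7][O-:1]`, where C2 carries a cyano group, N7 has a formal positive charge and O1 a formal negative one. The other two belong to `CS[CH:4]=[CH2:3]`, where C4 bears the methylthio group and C3 is the methylene end.

What has to happen on the way to `CS[C@H:4]1[O:1][N:7]=[C:2](C#N)[CH2:3]1`? Two bonds form. C2-C3 forms between the carbon next to the cyano group and the methylene end. O1-C4 forms between the oxygen and the carbon that holds sulfur. C2-N7, drawn triple in the reactant, drops to a double bond. C3-C4 drops to a single bond. You can read all of that off the drawings with a pencil.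

What the drawings leave open is the height of the saddle point. And here you must ask a second question at once: a height according to which level? The saddle point and the minima on both sides were optimised at B3LYP-D3(BJ)/def2-SVP, and every other level is a single point on those geometries. A word on conventions, then: unless something else is named, an energy here is an electronic energy at B3LYP-D3(BJ)/def2-SVP in the gas phase, and a barrier is counted from the separated molecules.

How high is the barrier at each of the three levels? The calculation finds that on the geometries optimised at B3LYP-D3(BJ)/def2-SVP, the saddle point's and those of the minima on both sides, the barrier in electronic energy above the separated molecules in the gas phase comes to 5.0 kcal/mol at B3LYP-D3(BJ)/def2-SVP, 11.3 kcal/mol at M06-2X/def2-TZVP and 5.5 kcal/mol at PBE0-D3(BJ)/def2-SVP.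

Now the energy of reaction, taken in the same order of levels. The geometry's own level yields a -43.6 kcal/mol reaction energy in electronic energy between the separate, relaxed molecules of the two sides at B3LYP-D3(BJ)/def2-SVP in the gas phase. Next you have a -49.8 kcal/mol reaction energy in electronic energy between the separate, relaxed molecules of the two sides at M06-2X/def2-TZVP//B3LYP-D3(BJ)/def2-SVP in the gas phase. The third entry is a -50.6 kcal/mol reaction energy in electronic energy between the separate, relaxed molecules of the two sides at PBE0-D3(BJ)/def2-SVP//B3LYP-D3(BJ)/def2-SVP in the gas phase.

That leaves the shifts of the barrier against the geometry's own level. What does the second level do? In electronic energy in the gas phase, the change from B3LYP-D3(BJ)/def2-SVP to M06-2X/def2-TZVP//B3LYP-D3(BJ)/def2-SVP raises the barrier, counted from the separated molecules, by 6.4 kcal/mol. And the third? In electronic energy in the gas phase, the change from B3LYP-D3(BJ)/def2-SVP to PBE0-D3(BJ)/def2-SVP//B3LYP-D3(BJ)/def2-SVP moves the barrier, counted from the separated molecules, by 0.6 kcal/mol, which counts as about the same.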